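I start from the drawing: `C(c1ccccc1)C[C@@]1(C[C@@H]1c1ccccc1)[C:3](=O)[O-:9].C[CH2:8][Br:4]>>c1(ccccc1)[C@@H]1[C@](C1)([C:3](=O)[O:9][CH2:8]C)CCc1ccccc1.[Br-:4]`. C3 carries a doubly bonded oxygen and O9, which bears the formal negative charge. C3 sits on a cyclopropane ring carbon, and that ring carbon also bears a phenethyl group. Another ring carbon bears a phenyl group. C8 is a methylene carbon with a methyl group and Br4 on it. Now the bonds. O9-C8 has to form. C8-Br4 has to break. In kind, the step is a halide displacement at carbon by a carboxylate.

What would one expect from the structures alone? The forecaster reasoned that the barrier had to include the loss of electrostatic attraction between the partners. The forecaster judged the carboxylate a fairly weak nucleophile and bromide a good leaving group. The methyl group on C8 was thought to raise the barrier a little. The phenethyl and phenyl groups should affect the barrier only slightly. The free-energy correction should be small. The forecaster argued that the departure of a weaker base should make the step release energy. That should favour a somewhat early saddle point. The forecaster reasoned that the weak nucleophile and the long bond to bromine would demand considerable stretching. The forming bond should stay well longer than in the product.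

Now the geometry. I take the two reference lengths: C8-Br4 at 1.98 Å at the reactant end and O9-C8 at 1.46 Å at the end of the path. The saddle point shows lengths of 2.08 Å for O9-C8 and 2.45 Å for C8-Br4 at the saddle point. For the forming bond, the guess of 2.02 Å for O9-C8 came out 0.06 Å too short. The forecast of 2.35 Å for C8-Br4 lay 0.10 Å too short.

Next I want the electronic picture. GFN2-xTB provided both the charges and the Wiberg bond orders. I read O9-C8 with a bond order of 0.30 at the saddle, C8-Br4 with a bond order of 0.53 and C3-O9 with a bond order of 1.40. Which partner gives charge? The substrate has given up charge at the transition state, and the bromoethane has taken up charge at the transition state.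

One question remains: how high is the step? The origin of both geometries and energies is a neural network potential named OrbMol v2. Gas-phase free energy (low modes treated after Grimme, 298 K, 1 atm) is meant, counted from the partners' complex, unless noted. I land on a barrier of 15.9 kcal/mol. The blind forecast of 19.0 kcal/mol for the barrier was 3.1 kcal/mol too high. A single initial conformer stands behind the barrier. The potential mimics ωB97M-V/def2-TZVPD.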